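`Cl[C:9]#[N+:3][O-:5].COC[C:1](C(F)F)=[O:6]>>COC[C@@:1]1(C(F)F)[O:5][N:3]=[C:9](Cl)[O:6]1`

`[CH:9]#[N+:3][O-:5].COC[C:1](C(F)F)=[O:6]>>COC[C@@:1]1(C(F)F)[O:5][N:3]=[CH:9][O:6]1`

Taken from left to right as drawn, the one reaction is a 1,3-dipolar cycloaddition of a nitrile oxide to a carbonyl group and so is the other.

The chloro member and the hydrogen member start from the same ketone: C1 is its carbonyl carbon, O6 its carbonyl oxygen, and C1 carries a methoxymethyl group and a difluoromethyl group. The left-hand side of each member holds two separate molecules, this ketone and a nitrile oxide, whose chain runs C9, N3, O5, with a positive charge drawn on N3 and a negative charge on O5. The right-hand side of each member holds one molecule, with a ring of five atoms in the order C1, O5, N3, C9, O6. That ring has two bonds that the left-hand side lacks: C9-O6 and O5-C1. No bond is gone outright. C9-N3 is a triple bond on the left and a double bond on the right, O6-C1 drops to a single bond, and the charges on N3 and O5 are gone. The one group that is changed stands on C9: a chlorine atom in the chloro member, a hydrogen atom in the hydrogen member. On the left it sits at the carbon end of the nitrile oxide, on the right on the ring carbon between N3 and O6, and on both sides directly on an atom whose bonds change.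

Both reaction energies are defined alike: the difference between the separate, relaxed molecules of the two sides, with the left-hand side subtracted; lower means further towards the negative; at 1.0 kcal/mol or less apart, two reaction energies are too close to call; only the medium changes; the reaction energies stay electronic and at B3LYP-D3(BJ)/def2-SVP; reactants and products keep their gas-phase structures, and the solvent model is applied to these in a single-point calculation.

In the gas phase the reaction energy of the chloro member is -43.1 kcal/mol and that of the hydrogen member -35.8 kcal/mol: a difference of 7.3 kcal/mol, and the chloro member lies lower.

Taken in a conductor-like polarizable continuum model of acetonitrile, the reaction energy is -40.1 kcal/mol in the chloro member's case and -33.2 kcal/mol in the hydrogen member's; the two differ by 6.9 kcal/mol, with the chloro member the lower.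

On paper, the hydrogen member's reaction forwards and the chloro member's backwards add up to an exchange, whose energy is the hydrogen member's reaction energy less the chloro member's.

From the gas phase to the conductor-like model of acetonitrile, +3.0 kcal/mol is the shift of the chloro member's reaction energy and +2.6 kcal/mol that of the hydrogen member's: the difference goes from +7.3 kcal/mol to +6.9 kcal/mol, a change of 0.4 kcal/mol.

The count for this class covers 42 pairs built from 42 reactions: the median shift of a reaction energy is 2.7 kcal/mol in size, the median change of a difference 0.4 kcal/mol; eight in ten differences change by 0.7 kcal/mol or less; ranking is possible in the gas phase for 40 pairs: in the conductor-like model of acetonitrile the ranking comes out the same in 37, opposite in none, too close to call in 3; this pair is part of that count.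

If the pair is a new one of this class, take the difference in the conductor-like model of acetonitrile to be its value in the gas phase: within 0.7 kcal/mol of that value eight times out of ten; the lower member stays the lower in 37 of 40 pairs that can be ranked; the 0.4 kcal/mol of a difference compares with 2.7 kcal/mol for a reaction energy on its own: at least double; agreement between the two settings is counted; the accuracy of the continuum model is a separate matter.

The rule, applied to this pair, misses by 0.4 kcal/mol, within the 0.7 kcal/mol allowed; the ranking is the same both times: the chloro member lies lower in the gas phase and in the conductor-like model of acetonitrile.

How often such an estimate holds was counted on some computed cases of the class; for further cases it may hold less often.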